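`[H]/[N:6]=[CH:9]\[CH:5]=[C:1]=O`

An imine and a ketene sit side by side in the open-chain reactant, the imine carbon C9 bonded directly to the terminal ketene carbon C5: `[H]/[N:6]=[CH:9]\[CH:5]=[C:1]=O>>O=[C:1]1[CH:5]2[NH:6][CH:9]12`. A carbon-carbon bond forms, a carbon-nitrogen bond forms, a carbon-carbon double bond becomes a single bond and a carbon-nitrogen double bond becomes a single bond: this pattern the step shares with the other members of its class, steps that start from one molecule, all from a public data set, all recomputed alike. Of a structure only the changing bonds, and which of them have an atom in common, decide on membership; 9 non-hydrogen atoms is the largest member's size. At one end of the chain stands N6, which bears a single hydrogen and a double bond to C9. C9 and C5 each bear one hydrogen, and C5 is doubly bonded to C1, the central ketene carbon, whose other double bond goes to the oxygen. No substituent beyond these hydrogens stands on any reacting atom. Two bonds form, and each spans a pair of atoms that are one atom apart in the chain: C9-C1 joins the imine carbon to the central ketene carbon across C5, and C5-N6 joins the imine nitrogen to C5 across C9. C5-C1 drops to a single bond, and C9-N6 drops to a single bond. The product is a bicyclic ketone with two three-membered rings sharing the bond between C5 and C9, one ring closed by C1 and the other by N6. C1 now bears the oxygen as a ketone carbonyl between C5 and C9, each of those two carbons bears three ring bonds and its hydrogen, and N6 bears both of them and its hydrogen. Counted from the minimum at the reactant end of the path: electronic energies, gas phase, geometries from B3LYP-D3(BJ)/def2-SVP throughout. This step's barrier reads 81.8 kcal/mol at B3LYP-D3(BJ)/def2-SVP and 80.7 kcal/mol at ωB97M-V/def2-TZVP, a move by -1.1 kcal/mol. Its class, 91 steps computed alike, has a median of -2.8 kcal/mol for that change, with eight of ten from -6.6 kcal/mol to +1.3 kcal/mol: this step lies inside that span. A median move of -2.8 kcal/mol is less than the scatter around it: the allowance counts for more than the median; take the barrier at B3LYP-D3(BJ)/def2-SVP of a next step computed alike and add the median of its class; the barrier at ωB97M-V/def2-TZVP should lie within 4.1 kcal/mol of that: of the steps counted, eight of ten or more bear that out. Two distances for this step: 1.1 kcal/mol between its barriers at B3LYP-D3(BJ)/def2-SVP and at ωB97M-V/def2-TZVP as they stand, 1.7 kcal/mol once the median is added (79.0 kcal/mol): the latter is within the allowance; here the barrier at B3LYP-D3(BJ)/def2-SVP taken as it is lies nearer than the sum. This step belongs to the 91 steps counted.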